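In the six-membered ring of `O=c1[cH:6][cH:3][cH:8][cH:7]o1`, C7 carries the ring oxygen and C6 sits next to the carbonyl carbon. C8 and C3 lie between these two atoms. In `[CH:4]#[C:2]c1ccco1`, the triple bond joins C2, which bears the furan ring, to C4, which bears a hydrogen. The reaction as drawn is `O=c1o[cH:7][cH:8][cH:3][cH:6]1.c1coc([C:2]#[CH:4])c1>>O=C1O[C@H:7]2[CH:8]=[CH:3][C@@H:6]1[C:2](c1ccco1)=[CH:4]2`.

As drawn, from left to right, this step is a Diels-Alder reaction of a 2-pyrone with an alkyne.

Two bonds form: C6-C2 and C7-C4. In the drawn product C7 and C6 are linked three ways: through the ester group, through C8 and C3, and through C4 and C2.

The forecaster reasoned that C7 would behave like an enol ether carbon because of the ring oxygen beside it, wrongly treating C7 as electron-rich when it is the electrophilic end of the diene. It mistakenly thought that C6 would be relatively electron-poor with the lactone carbonyl beside it; C6 is in fact the more electron-rich end of the diene. The forecaster judged that C4 would be the open and electrophilic end of the triple bond, but was probably mistaken about the polarity, as the electron-rich furan ring should make C4 the nucleophilic end. It concluded that C7-C4 should close first and that C6-C2 should lag. The forecaster expected a barrier set by an unactivated alkyne meeting a moderately deactivated diene. It assumed that the two partners were comparably matched, so the transition state should sit near the midpoint of the path. The forecaster reasoned that the second bond would form in the same descent, and it expected one stage with no hidden intermediate.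

What follows is electronic energy at B3LYP-D3(BJ)/def2-SVP in the gas phase wherever nothing else is named, with each barrier counted from the complex of the two partners. By bond order is meant the Wiberg bond order in the IAO basis, by charge the IAO charge. Look at C6-C2 and C7-C4 in the calculation: at 2% of the stretch of the path in which the bonds change the electronic energy at B3LYP-D3(BJ)/def2-SVP in the gas phase is 13.7 kcal/mol above the complex of the two partners, with C6-C2 at 3.06 Å (bond order 0.03), C7-C4 at 2.39 Å (0.09).

Where does the transition state lie? The transition state comes at 27% of the stretch of the path in which the bonds change. The blind forecast that the transition state would be central does not hold: the two forming bonds have made 33% of their change in bond order at the transition state, on average: by that measure (under 40% early, over 60% late) it is early; where it lies on the way, in per cent of the stretch, is another measure.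

How high is that saddle point? The climb comes out as a 31.4 kcal/mol barrier in electronic energy above the complex of the two partners at ωB97M-V/def2-TZVP//B3LYP-D3(BJ)/def2-SVP in the gas phase. Beside it stands a 24.8 kcal/mol barrier in electronic energy above the complex of the two partners at B3LYP-D3(BJ)/def2-SVP in the gas phase. The blind forecast of 26.0 kcal/mol for the barrier in electronic energy above the complex of the two partners at B3LYP-D3(BJ)/def2-SVP in the gas phase came out 1.2 kcal/mol too high, which counts as a hit.

Do C6-C2 and C7-C4 change together or one after the other? The blind forecast that C7-C4 would change before C6-C2 along the path holds: along the path C6-C2 lags behind C7-C4. C7-C4 is half changed at 26% of the stretch of the path in which the bonds change, and C6-C2 is half changed at 68% of that stretch. Concerning the shape of the path, the blind forecast that the path would run in one stage holds: along the path the bonds change in one stage.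

What remains of the path? Then, for C6-C2 and C7-C4, at 50% of the stretch of the path in which the bonds change the electronic energy at B3LYP-D3(BJ)/def2-SVP in the gas phase is 20.2 kcal/mol above the complex of the two partners, with C6-C2 at 2.60 Å (bond order 0.28), C7-C4 at 1.60 Å (0.85).

At 50% of that stretch the path is not yet at its end: the energy there lies 51.4 kcal/mol above the minimum at the product end of the path. The calculation gives a reaction energy of -31.2 kcal/mol in electronic energy between the minima at the two ends of the path at B3LYP-D3(BJ)/def2-SVP in the gas phase.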